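Class, which bonds have to be made and which broken between the labelled atoms of `Clc1ccc([CH:3]=[N+:7]=[N-:6])cc1.C[C:5]#[CH:4]>>C[C:5]1=[CH:4][N:6]=[N:7][C@H:3]1c1ccc(Cl)cc1`?

The step drawn here, read from left to right, is a 1,3-dipolar cycloaddition of a diazo compound to an alkyne.

Take the left-hand molecule, the diazo compound. Its carbon C3 carries one hydrogen and a benzene ring with chlorine at the para position. C3 is double-bonded to N7, which is double-bonded to the end nitrogen N6; N7 bears the formal plus charge and N6 the formal minus. What is the partner? It is the alkyne, whose end carbon C4 carries one hydrogen and whose inner carbon C5 carries a methyl group, with a triple bond between C5 and C4. Two bonds form: C3-C5 and N6-C4. What breaks? Between the labelled atoms, no link is lost: C3-N7 drops to a single bond, and C5-C4 drops to a double bond. You can read the product as a ring of five atoms: C3, C5, C4, N6 and N7. In that product C3 is a stereocentre, drawn as one enantiomer.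

As its zero a barrier has the separated molecules; the structures are the gas-phase ones throughout, and a solvent model is laid on them in single-point calculations; every barrier here is an electronic energy at B3LYP-D3(BJ)/def2-SVP.

From a conductor-like polarizable continuum model of acetonitrile to the SMD (solvation model based on density) continuum model of acetonitrile this step's barrier goes from 16.4 kcal/mol to 16.1 kcal/mol; the shift with the change of model is -0.3 kcal/mol.

Looking at all 520 counted steps of this class, the shift of the barrier has -0.8 kcal/mol as its median and -1.3 kcal/mol to -0.2 kcal/mol as the span of eight in ten; this step belongs to those counted and lies within that span.

Should a further step of the class come up, the barrier in the SMD model of acetonitrile is estimated as the one in the conductor-like model of acetonitrile less 0.8 kcal/mol, in most cases within 0.6 kcal/mol, the span's greatest distance from the median; the margin is on the shift alone, not on how true either model is; at 0.6 kcal/mol the margin is over half of the median's 0.8 kcal/mol: the rule says which way the barrier shifts rather than how far.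

Taking this step as the case, 16.4 kcal/mol less 0.8 kcal/mol is 15.6 kcal/mol; the barrier computed in the SMD model of acetonitrile is 16.1 kcal/mol, and that leaves 0.5 kcal/mol, inside the margin; with nothing taken off the gap would be 0.3 kcal/mol: on this step the rule does worse than leaving the barrier as it is.

How often such an estimate holds was counted on some computed cases of the class; for further cases it may hold less often.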